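`CC(C)C[C:6]#[N+:2][N-:3][CH:8]=[CH2:9]`

Study notes, read straight off the drawing. C6 carries the isobutyl group through its methylene carbon and sits in a triple bond to N2, which bears the formal plus charge. N3 is next along the chain and bears the formal minus charge. On N3 hangs the vinyl group: C8 is the carbon joined to N3, and C9 is its methylene end. The chain runs C6, N2, N3, C8, C9, and C6 and C9 are its two ends. Here is the step: `CC(C)C[C:6]#[N+:2][N-:3][CH:8]=[CH2:9]>>CC(C)C[C:6]1=[N:2][N:3]=[CH:8][CH2:9]1`. The step drawn here, read from left to right, is a 1,5-electrocyclisation of an N-vinyl nitrile imine.

Now the bookkeeping. C6-C9 forms, and that is the one new bond in the drawing. It joins the two ends of the chain, so a ring closes. The product as drawn holds a five-membered ring and carries no formal charges. In that same drawing C8-C9 drops to a single bond, N3-C8 rises to a double bond, and C6-N2 goes from a triple to a double bond. The isobutyl group stays attached to C6 in both structures.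

For the path itself, the conventions go down once. Unless something else is named, an energy here is an electronic energy at B3LYP-D3(BJ)/def2-SVP in the gas phase, and a barrier is counted from the minimum at the reactant end of the path. Bond orders are Wiberg bond orders in the IAO basis and charges are IAO charges. The bond to keep an eye on is C6-C9. Take its two atoms on the calculated path: at 1% of the stretch of the path in which the bonds change the electronic energy at B3LYP-D3(BJ)/def2-SVP in the gas phase is 13.0 kcal/mol above the minimum at the reactant end of the path, with C6-C9 at 2.68 Å (bond order 0.14).

How high is the barrier to forming C6-C9? The calculated path has a 17.9 kcal/mol barrier in electronic energy above the minimum at the reactant end of the path at B3LYP-D3(BJ)/def2-SVP in the gas phase. Right beside it stands a 14.6 kcal/mol barrier in electronic energy above the minimum at the reactant end of the path at ωB97M-V/def2-TZVP//B3LYP-D3(BJ)/def2-SVP in the gas phase. Where does the transition state lie? The transition state lies at 30% of the stretch of the path in which the bonds change. How far has the bond change come there? Judged by how far the bond change has come at the transition state, 26% (under 40% early, over 60% late), the transition state is early; the per cent of the stretch says where it lies on the way, which is another measure. Where does C6-C9 reach the midpoint of its change? C6-C9 reaches half of its change at 48% of the stretch of the path in which the bonds change. The path runs in one stage.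

Then C6 and C9 once more: at 94% of the stretch of the path in which the bonds change the electronic energy at B3LYP-D3(BJ)/def2-SVP in the gas phase is 21.8 kcal/mol below the minimum at the reactant end of the path, with C6-C9 at 1.70 Å (bond order 0.94). The point at 94% of that stretch is not the path's end: its energy stands 14.7 kcal/mol above the minimum at the product end of the path. For the whole step the calculation has a reaction energy in electronic energy between the minima at the two ends of the path at B3LYP-D3(BJ)/def2-SVP in the gas phase that comes to -36.5 kcal/mol. With the geometries unchanged, a better level, ωB97M-V/def2-TZVP, gives this step a reaction energy of -47.1 kcal/mol.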